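Given `[O:9]=[CH2:6].C#[C:3][O:4]C(C)=O>>C#[C:3][O:9][CH2:6][O:4]C(C)=O`, what does it take to make C6-O4 and O9-C3 and to break O4-C3, and what barrier do two kinds of calculation give for it?

In this step, as in every member of its class, two carbon-oxygen bonds form, a carbon-oxygen bond breaks and a carbon-oxygen double bond becomes a single bond; the members are steps that start from two molecules, all from a public data set and recomputed here. For the class it counts which bonds change and which of them share an atom, nothing else in the molecules; no member has more than 10 non-hydrogen atoms.

Start with the two molecules. Formaldehyde, `[O:9]=[CH2:6]`, has C6 carrying two hydrogens and doubly bonded to O9, and nothing else stands on that carbon. The second molecule is ethynyl acetate, `C#[C:3][O:4]C(C)=O`. Its C3 is the inner carbon of a terminal alkyne, and O4, the single-bonded oxygen of the ester group, links C3 to the acetyl group. Across the two molecules, O4-C3 breaks, and the two oxygens trade partners: O4 binds C6, so C6-O4 forms, while O9 binds C3, so O9-C3 forms. C6-O9 drops to a single bond. At the saddle point C3, O4, C6 and O9 form a ring of four atoms. What is new in the product, `C#[C:3][O:9][CH2:6][O:4]C(C)=O`, is a methylene carbon C6 bearing the two oxygens O9 and O4, with O9 now on the alkyne carbon C3 and O4 on the acetyl group alone.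

Electronic energies in the gas phase, barriers from the separated molecules; both levels on geometries from B3LYP-D3(BJ)/def2-SVP. 59.8 kcal/mol at M06-2X/def2-TZVP, 59.0 kcal/mol at ωB97M-V/def2-TZVP: this step's barrier moves by -0.8 kcal/mol between the two. Of its class 102 steps are computed alike: for them that move has a median of -2.1 kcal/mol, and eight of ten lie between -3.4 kcal/mol and -1.1 kcal/mol: this step lies over the upper end of that span. What carries over to a next step computed alike is the barrier at M06-2X/def2-TZVP plus the class's median, with an allowance of 1.3 kcal/mol, as an estimate of the barrier at ωB97M-V/def2-TZVP: eight of ten or more of the counted steps lay inside. If nothing is added, this step's barrier at M06-2X/def2-TZVP is 0.8 kcal/mol off the one at ωB97M-V/def2-TZVP; with the median added the sum reads 57.7 kcal/mol and misses by 1.3 kcal/mol: within the allowance; for this one step adding the median widens the miss; the allowance is the greater distance from the median to an end of the span, so a step past the end nearer the median may still lie within it. This step is itself among the 102 steps counted.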